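`COC(=O)[C:7]#[N+:4][N-:8]C.Br[C:5]#[CH:9]`

At first sight of the structures, the forecaster reasoned that the ester group would withdraw density from C7 and make that carbon the electrophilic end of the dipole. The step drawn here, read from left to right, is a 1,3-dipolar cycloaddition of a nitrile imine to an alkyne. Partner A is `C[N-:8][N+:4]#[C:7]C(=O)OC`, which bears N4, C7 and N8, and partner B is `[CH:9]#[C:5]Br`, which bears C5 and C9. In the drawn structures the ester group stands on C7, the methyl group on N8 and the bromine on C5, while C9 carries a hydrogen atom. N4 lies between C7 and N8 and gains no new partner. Two bonds form, C7-C9 and N8-C5, and the drawn product holds C7, N4, N8, C5 and C9 in a five-membered ring.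

The methyl group on N8 should leave that nitrogen the more nucleophilic, electron-rich end of the dipole. The bromine should polarise the triple bond, so that C9 would be the more nucleophilic alkyne carbon and C5 the more electrophilic one. The forecaster concluded that the main interaction would join C9 to C7. The forecaster argued that the dipole carbon would have the larger orbital coefficient. It expected the C7-C9 bond to be considerably further along at the transition state, and it expected N8-C5 to trail at a clearly greater distance.

The forecaster judged nitrile imines to be reactive dipoles with a low cost of distortion. The forecaster reasoned that forming the new ring would supply a strong driving force. The forecaster assumed that a barrier counted from the weakly bound complex would have the entropic penalty largely paid already. The forecaster inferred a definite free energy barrier from these points. The step should be strongly exergonic and the bonds should still be long at the saddle point, so the transition state should lie early on the path.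

The calculation now takes over from the structures. What follows is free energy (harmonic, 1 atm) at ωB97M-V/def2-TZVP on geometries from B3LYP-D3(BJ)/def2-SVP in the gas phase wherever nothing else is named, with each barrier counted from the complex of the two partners. The calculation gives a barrier of 15.6 kcal/mol in free energy (harmonic, 1 atm) above the complex of the two partners at ωB97M-V/def2-TZVP//B3LYP-D3(BJ)/def2-SVP in the gas phase. The blind forecast of 16.0 kcal/mol for the barrier in free energy (harmonic, 1 atm) above the complex of the two partners at ωB97M-V/def2-TZVP//B3LYP-D3(BJ)/def2-SVP in the gas phase was 0.4 kcal/mol too high, which counts as a hit. The whole step carries a reaction energy of -105.8 kcal/mol in free energy (harmonic, 1 atm) between the minima at the two ends of the path at ωB97M-V/def2-TZVP//B3LYP-D3(BJ)/def2-SVP in the gas phase. Partner A has the HOMO of partner A at -6.5 eV at B3LYP-D3(BJ)/def2-SVP and the LUMO of partner A at -1.2 eV at B3LYP-D3(BJ)/def2-SVP. Partner B has the HOMO of partner B at -7.4 eV at B3LYP-D3(BJ)/def2-SVP and the LUMO of partner B at 0.0 eV at B3LYP-D3(BJ)/def2-SVP. The gap from the HOMO of partner B to the LUMO of partner A at B3LYP-D3(BJ)/def2-SVP, 6.2 eV, is smaller than the gap from the HOMO of partner A to the LUMO of partner B at B3LYP-D3(BJ)/def2-SVP, 6.6 eV.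

The geometry of the saddle point comes next. The optimised structure has a C7-C9 distance of 2.33 Å at the transition state. The forecast of 2.25 Å for C7-C9 was 0.08 Å too short, which counts as a hit. The other new bond has an N8-C5 distance of 2.51 Å. The forecast of 2.60 Å for N8-C5 was 0.09 Å too long, which counts as a hit. The product end of the path has a C7-C9 distance of 1.42 Å at the product end of the path and an N8-C5 distance of 1.37 Å.

The charges are IAO charges and the bond orders are of Wiberg's kind, in the IAO basis, at B3LYP-D3(BJ)/def2-SVP. The new bonds carry a C7-C9 bond order of 0.20 at the transition state and an N8-C5 bond order of 0.14. The bonds already present in the partners carry an N4-N8 bond order of 1.55, a C7-N4 bond order of 2.00 and a C9-C5 bond order of 2.64. C7-C9 has made 16% of its change in bond order, and N8-C5 has made 12% of its change in bond order. The step has a synchronicity of 0.86 at the transition state. Along the path the bonds change in one stage. The two forming bonds have made 14% of their change in bond order on average at the transition state. The blind forecast that the transition state would be early holds: the transition state is early.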